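On seeing `[H]/N=[C:8](\[N:2]=[C:5](N)N)[O:4]C` and `C[O:4][C:5](N)(N)[N:2]=[C:8]=N`, the forecaster thought of a methoxy group that wanders from one carbon to the next but one. As drawn, O4 sits on C8 in the reactant, C8 is joined through N2 to C5, and C5 carries two amino groups. In the product O4 sits on C5, which now has four single bonds, and C8 stands between two double bonds to nitrogen. C5-O4 forms and C8-O4 breaks, and with N2 as the bridge the reacting atoms close a ring of four atoms at the transition state.

The forecaster reasoned that a shift through so small a ring should be costly. It argued that the oxygen would have to span two carbons that stand apart across the bridge, and that the conjugation of both ends of the molecule would be disturbed in the same motion. The forecaster judged that the two amino groups on C5 would resist the change of that carbon to a tetrahedral centre. From this the forecaster concluded that the product should lie above the reactant and that the transition state should be late. A late saddle point, the forecaster reasoned, should have the new bond to C5 already drawn in, and it thought that the old bond to C8 would be the more stretched of the two. The barrier was expected to be high.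

The geometry comes first. In the optimised reactant the departing bond appears as C8-O4 measuring 1.38 Å at the reactant end of the path, and the saddle point, characterised by a single imaginary frequency of 482i cm-1, has C8-O4 measuring 1.83 Å at the transition state. For this distance, the forecast of 1.95 Å for C8-O4 was 0.12 Å too long, which counts as a hit. The arriving bond can be followed from the other side: the saddle point has C5-O4 measuring 1.72 Å, and the path ends with C5-O4 measuring 1.40 Å at the product end of the path. The blind forecast of 1.85 Å for C5-O4 at the transition state was 0.13 Å too long, which counts as a hit.

Beside the distances the discussion turns to the bonding itself. In what comes next, by bond order is meant the Wiberg bond order in the IAO basis, by charge the IAO charge, at B3LYP-D3(BJ)/def2-SVP. The oxygen is held at the saddle point by C5-O4 with a bond order of 0.54 at the transition state and C8-O4 with a bond order of 0.39. Across the bridge the calculation finds C5-N2 with a bond order of 1.04 and C8-N2 with a bond order of 1.56. Set against the end points of each bond, C5-O4 has covered 58% of the way to its product bond order, and C8-O4 has covered 61% of the way to its product bond order. The analysis of the path adds that along the path C8-O4 and C5-O4 change together, with a synchronicity of 0.97 at the transition state. On average the two forming and breaking bonds stand at 60% of their change in bond order at the transition state. On the place of the saddle point along the path, the blind forecast that the transition state would be late does not hold: the saddle point is central.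

There remains the cost of the shift. For what comes now, the level is ωB97M-V/def2-TZVP//B3LYP-D3(BJ)/def2-SVP in the gas phase and the energies are given in electronic energy, unless something else is named; a barrier is counted from the minimum at the reactant end of the path. Between its two ends the step has a reaction energy of 22.4 kcal/mol in electronic energy between the minima at the two ends of the path at ωB97M-V/def2-TZVP//B3LYP-D3(BJ)/def2-SVP in the gas phase. The climb to the four-atom ring is a barrier in electronic energy above the minimum at the reactant end of the path at ωB97M-V/def2-TZVP//B3LYP-D3(BJ)/def2-SVP in the gas phase that comes to 53.8 kcal/mol. Regarding that height, the blind forecast of 48.0 kcal/mol for the barrier in electronic energy above the minimum at the reactant end of the path at ωB97M-V/def2-TZVP//B3LYP-D3(BJ)/def2-SVP in the gas phase was 5.8 kcal/mol too low.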